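Start with the groups at the reacting atoms in `CC/[CH:6]=[N+:9](/C)[O-:4].C[CH:3]=[S:8]>>CC[C@H:6]1[N:9](C)[O:4][C@@H:3](C)[S:8]1`: C6 carries an ethyl group and one hydrogen, N9 a methyl group, and C3 a methyl group and one hydrogen. The step drawn here, read from left to right, is a 1,3-dipolar cycloaddition of a nitrone to a thiocarbonyl group. The left side holds two separate molecules. In the nitrone, C6 is double-bonded to N9, N9 bears a formal positive charge, and O4, bonded to N9, bears a formal negative charge. In the thiocarbonyl partner, C3 is double-bonded to S8. The right side holds one neutral molecule, a five-membered ring of C6, N9, O4, C3 and S8, with no formal charges. C6-S8 is a new bond, and O4-C3 is a new bond. C6-N9 drops to a single bond, and S8-C3 drops to a single bond; neither pair of atoms comes apart. C6 and C3 are stereocentres in the ring, each with its configuration drawn. A reaction energy is the difference between the separate, relaxed molecules of the two sides; the geometries come from B3LYP-D3(BJ)/def2-SVP and stay the same at both levels; electronic energies in the gas phase are used throughout. This step's reaction energy reads -22.5 kcal/mol at B3LYP/def2-SVP and -30.1 kcal/mol at B3LYP-D3(BJ)/def2-SVP: a shift of -7.6 kcal/mol. Among the 40 steps counted for this class, the median shift is -7.9 kcal/mol, with eight of ten between -9.8 kcal/mol and -6.5 kcal/mol; this step, one of those counted, lies inside that span. For a further step of this class, the estimate of the reaction energy at B3LYP-D3(BJ)/def2-SVP is the value at B3LYP/def2-SVP less 7.9 kcal/mol, give or take 1.9 kcal/mol (how far the span above reaches from its median); what the margin covers is the shift's spread among the counted steps, not the error of either level. This step by the rule: -22.5 kcal/mol less 7.9 kcal/mol comes to -30.4 kcal/mol, against -30.1 kcal/mol at B3LYP-D3(BJ)/def2-SVP, a gap of 0.3 kcal/mol, inside the margin.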